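Note to self, on what "the barrier" means for one saddle point. Reactant `CC(C)(C)/[CH:6]=[CH:4]\[CH2:7][N:8]=[N+:3]=[N-:1]`: C6 carries a tert-butyl group and one hydrogen and is double-bonded to C4; C4 is bonded to C7, a methylene carbon; the azide chain hangs on C7 through N8, with N3 in the middle and N1 at the free end. Product `CC(C)(C)[C@H:6]([CH:4]=[CH2:7])[N:1]=[N+:3]=[N-:8]`: C6 still holds the tert-butyl group, now with N1 on it, and C4 and C7 make up a terminal vinyl group. Reading the two drawings against each other, N1-C6 forms and N8-C7 breaks, C7-C4 rises to a double bond and C4-C6 drops to a single bond. The azide chain ends up attached by its other end. The step drawn here, read from left to right, is a [3,3]-sigmatropic shift of an allylic azide (Winstein rearrangement).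

How high is the saddle point above the reactant? How many numbers can that one saddle point carry, and how far apart do they lie? Where does the count start, and where does the step end up?

What follows is electronic energy at ωB97M-V/def2-TZVP on geometries from B3LYP-D3(BJ)/def2-SVP in the gas phase wherever nothing else is named, with each barrier counted from the reactant at its lowest located minimum. Bare electronic energy comes first, and for this saddle point the calculation has a barrier of 26.4 kcal/mol in electronic energy above the reactant at its lowest located minimum at ωB97M-V/def2-TZVP//B3LYP-D3(BJ)/def2-SVP in the gas phase. Zero-point energy is the next kind to bring in, and the result is a barrier of 25.0 kcal/mol in electronic energy with zero-point energy above the reactant at its lowest located minimum at ωB97M-V/def2-TZVP//B3LYP-D3(BJ)/def2-SVP in the gas phase. As a shift, going from electronic energy to electronic energy with zero-point energy at B3LYP-D3(BJ)/def2-SVP in the gas phase lowers the barrier, counted from the reactant at its lowest located minimum, by 1.4 kcal/mol.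

The enthalpy of activation is the enthalpy difference between saddle point and reactant: electronic energy plus zero-point energy, thermal energy and the pressure-volume term. For this step the enthalpy figure is a barrier of 24.6 kcal/mol in enthalpy above the reactant at its lowest located minimum at ωB97M-V/def2-TZVP//B3LYP-D3(BJ)/def2-SVP in the gas phase. Counted as a correction, going from electronic energy to enthalpy at B3LYP-D3(BJ)/def2-SVP in the gas phase lowers the barrier, counted from the reactant at its lowest located minimum, by 1.8 kcal/mol.

Free energy next, with every vibration treated harmonically: this kind yields a barrier of 26.2 kcal/mol in free energy (harmonic, 1 atm) above the reactant at its lowest located minimum at ωB97M-V/def2-TZVP//B3LYP-D3(BJ)/def2-SVP in the gas phase. Going from electronic energy to free energy (harmonic, 1 atm) at B3LYP-D3(BJ)/def2-SVP in the gas phase moves the barrier, counted from the reactant at its lowest located minimum, by 0.2 kcal/mol, which counts as about the same. The treatment of low modes is the next thing to change, and with the low modes after Grimme the calculation arrives at a barrier of 25.6 kcal/mol in free energy (low modes after Grimme, 1 atm) above the reactant at its lowest located minimum at ωB97M-V/def2-TZVP//B3LYP-D3(BJ)/def2-SVP in the gas phase. Going from electronic energy to free energy (low modes after Grimme, 1 atm) at B3LYP-D3(BJ)/def2-SVP in the gas phase moves the barrier, counted from the reactant at its lowest located minimum, by 0.8 kcal/mol, which counts as about the same. Last comes the standard state. Switching it in the harmonic treatment yields a barrier of 26.2 kcal/mol in free energy (harmonic, 1 M) above the reactant at its lowest located minimum at ωB97M-V/def2-TZVP//B3LYP-D3(BJ)/def2-SVP in the gas phase. Switching it with the low modes after Grimme yields a barrier of 25.6 kcal/mol in free energy (low modes after Grimme, 1 M) above the reactant at its lowest located minimum at ωB97M-V/def2-TZVP//B3LYP-D3(BJ)/def2-SVP in the gas phase.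

One thing remains open: from where is the count taken? The step involves one molecule, so there are no separated partners and no complex to weigh against each other. Every number up to here started from the reactant at its lowest located minimum. The minimum at the reactant end of the path is a starting point of its own, and from it the calculation reports a barrier of 26.4 kcal/mol in electronic energy above the minimum at the reactant end of the path at ωB97M-V/def2-TZVP//B3LYP-D3(BJ)/def2-SVP in the gas phase.

Now where the step leads. The step has a reaction energy of -3.2 kcal/mol in electronic energy between the minima at the two ends of the path at B3LYP-D3(BJ)/def2-SVP in the gas phase. The step shows a reaction energy of -4.3 kcal/mol in electronic energy between the minima at the two ends of the path at ωB97M-V/def2-TZVP//B3LYP-D3(BJ)/def2-SVP in the gas phase.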